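Student: How high is the barrier of this rearrangement, and what does that number depend on?

Tutor: Look at the drawn structures before any energy. The reactant `C/[CH:8]=[CH:7]\[CH2:6][O:1]/[CH:9]=[CH:2]/c1ccncc1` is a chain in which O1 links the methylene carbon C6 to the vinyl carbon C9. C2 carries the pyridyl ring, C8 carries a methyl group, and the double bond C7-C8 is drawn cis. In the product `C[C@@H:8]([CH:7]=[CH2:6])[C@H:2](c1ccncc1)[CH:9]=[O:1]` the bond C2-C8 forms and the bond O1-C6 breaks. C9-O1 rises to a double bond, which is the aldehyde, and C6-C7 rises to a double bond, which is the terminal vinyl group. C2-C9 drops to a single bond, and C7-C8 drops to a single bond. Both C2 and C8 become stereocentres. At the transition state the reacting atoms form a ring of six atoms, in a chair.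

A forecaster who saw only these structures reasoned as follows. The forecaster expected the cis methyl group on C8 to be forced into a pseudo-axial place in the chair, which should add somewhat to the barrier. It reasoned that the pyridyl ring would give C2 a benzylic kind of support at the saddle point, which should take somewhat from the barrier. For the reaction energy, the forecaster argued that gaining a carbonyl group at the cost of a carbon-carbon double bond should release energy. It thought that losing the conjugation between the pyridyl ring and the alkene would reduce this release, and, mistakenly, that the new aldehyde next to the aryl carbon would recover some of it; in fact the saturated C2 separates the aldehyde from the ring, so the two are not conjugated.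

Now the energies, with a convention stated once: what follows is electronic energy at ωB97M-V/def2-TZVP on geometries from B3LYP-D3(BJ)/def2-SVP in the gas phase wherever nothing else is named, with each barrier counted from the reactant at its lowest located minimum. The calculation finds a barrier in electronic energy above the reactant at its lowest located minimum at ωB97M-V/def2-TZVP//B3LYP-D3(BJ)/def2-SVP in the gas phase that comes to 31.3 kcal/mol. Concerning that climb, the blind forecast of 28.0 kcal/mol for the barrier in electronic energy above the reactant at its lowest located minimum at ωB97M-V/def2-TZVP//B3LYP-D3(BJ)/def2-SVP in the gas phase lies 3.3 kcal/mol under the calculated value. Across the whole step comes a reaction energy of -13.9 kcal/mol in electronic energy between the separate, relaxed molecules of the two sides at ωB97M-V/def2-TZVP//B3LYP-D3(BJ)/def2-SVP in the gas phase. The blind forecast of -18.0 kcal/mol for the reaction energy in electronic energy between the separate, relaxed molecules of the two sides at ωB97M-V/def2-TZVP//B3LYP-D3(BJ)/def2-SVP in the gas phase lies 4.1 kcal/mol under the calculated value.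

The same saddle point can carry other numbers. One choice is the starting point of the count: the path itself ends in a minimum of its own, and from there the computed result is a barrier in electronic energy above the minimum at the reactant end of the path at ωB97M-V/def2-TZVP//B3LYP-D3(BJ)/def2-SVP in the gas phase that comes to 30.4 kcal/mol. The other choice is the level applied to the fixed geometries: with the saddle point and the minima on both sides kept as optimised at B3LYP-D3(BJ)/def2-SVP, the barrier in electronic energy above the reactant at its lowest located minimum in the gas phase comes to 25.3 kcal/mol at B3LYP-D3(BJ)/def2-SVP, 23.7 kcal/mol at B3LYP-D3(BJ)/6-31G(d), 32.6 kcal/mol at M06-2X/6-31G(d), 32.7 kcal/mol at ωB97X-D/def2-SVP and 31.3 kcal/mol at ωB97M-V/def2-TZVP. Against the level of the geometry itself, going from B3LYP-D3(BJ)/def2-SVP to B3LYP-D3(BJ)/6-31G(d)//B3LYP-D3(BJ)/def2-SVP, in electronic energy in the gas phase, lowers the barrier, counted from the reactant at its lowest located minimum, by 1.6 kcal/mol. Next, going from B3LYP-D3(BJ)/def2-SVP to M06-2X/6-31G(d)//B3LYP-D3(BJ)/def2-SVP, in electronic energy in the gas phase, raises the barrier, counted from the reactant at its lowest located minimum, by 7.3 kcal/mol. Finally, going from B3LYP-D3(BJ)/def2-SVP to ωB97X-D/def2-SVP//B3LYP-D3(BJ)/def2-SVP, in electronic energy in the gas phase, raises the barrier, counted from the reactant at its lowest located minimum, by 7.4 kcal/mol.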